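A: What does this bicyclic molecule become, bond by bond?

B: Start with the groups on and next to the reacting atoms, as drawn in `O=[C:4]1[O:6][C@H:8]2[CH:3]=[CH:7][C@:11]1(Cl)[CH:10]=[C:9]2c1ccc(C(F)(F)F)cc1>>O=[C:4]=[O:6].FC(F)(F)c1ccc(-[c:9]2[cH:8][cH:3][cH:7][c:11](Cl)[cH:10]2)cc1`: C11 bears the chlorine atom and the lactone carbonyl carbon C4, C8 bears a hydrogen and the ring oxygen O6, and C9, next to C8, bears a phenyl ring with a trifluoromethyl group para to its link. As drawn, from left to right, this step is a retro-Diels-Alder loss of carbon dioxide from the bicyclic adduct of a 2-pyrone and an alkyne.

On the left stands one molecule, whose bridgeheads C8 and C11 are spanned by three bridges: the lactone unit of O6 and C4, the alkene unit of C3 and C7, and the alkene unit of C9 and C10. On the right stand two molecules. One is carbon dioxide, made of C4, O6 and the carbonyl oxygen. The other is a biphenyl: the carbons C8, C3, C7, C11, C10 and C9 form a benzene ring, with the chlorine on C11 and the phenyl ring with the trifluoromethyl group on C9, and these two substituents stand meta to each other across C10.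

Two bonds break, C11-C4 and C8-O6. O6-C4, single in the lactone, rises to a double bond in carbon dioxide, beside the double bond from C4 to its carbonyl oxygen. C7-C3 and C10-C9, the two drawn double bonds of the bicyclic adduct, become bonds of the benzene ring, as do C11-C7, C11-C10, C3-C8 and C8-C9, drawn single on the left.

The two levels differ in how the energy is computed, not in the structures: the geometries are those of B3LYP-D3(BJ)/def2-SVP; electronic energies in the gas phase are used throughout; reaction energies are differences between the separate, relaxed molecules of the two sides. For this step the calculation gives a reaction energy of -51.7 kcal/mol at B3LYP-D3(BJ)/def2-SVP and of -57.2 kcal/mol at B3LYP-D3(BJ)/def2-TZVP; that is a shift of -5.5 kcal/mol. For this class (367 counted steps), the same change of level shifts the reaction energy by -5.2 kcal/mol in the median, by -6.1 kcal/mol to -4.8 kcal/mol in eight of ten; this step, one of those counted, lies inside that span. As to a further step of the class, the class's rule gives that step's reaction energy at B3LYP-D3(BJ)/def2-TZVP as the one at B3LYP-D3(BJ)/def2-SVP less 5.2 kcal/mol; 0.9 kcal/mol is the margin, as far as that span reaches from the median; the margin is on the shift between the two levels alone, not on how accurate either level is. On this step: -51.7 kcal/mol less 5.2 kcal/mol gives -56.9 kcal/mol, where B3LYP-D3(BJ)/def2-TZVP gives -57.2 kcal/mol; the difference, 0.3 kcal/mol, is inside the margin. On the same geometries the more reliable ωB97M-V/def2-TZVP gives this step a reaction energy of -47.9 kcal/mol.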